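`[CH:9]#[N+:3][S-:4].C[C:6](C)=[CH:1]c1ccncc1>>C[C:6]1(C)[CH:9]=[N:3][S:4][C@H:1]1c1ccncc1`

`[CH:9]#[N+:3][S-:4].C[C:6](C)=[CH:1]CC#N>>C[C:6]1(C)[CH:9]=[N:3][S:4][C@@H:1]1CC#N`

Taken from left to right as drawn, the one reaction is a 1,3-dipolar cycloaddition of a nitrile sulfide to an alkene and so is the other.

The single change between the two reactions is the group on C1: the 4-pyridyl member carries a pyridine ring, joined to C1 through the ring carbon opposite the ring nitrogen, and the cyanomethyl member carries a methylene unit bearing a cyano group. On the left-hand side of each reaction stand two molecules: the nitrile sulfide, with the chain C9, N3, S4, and an alkene whose double bond C6-C1 has two methyl groups at C6 and, at C1, a hydrogen and the varied group. The nitrile sulfide carries a formal positive charge on N3 and a formal negative charge on S4. The right-hand side of each reaction is one uncharged molecule, built on a five-membered ring of three carbon atoms, one nitrogen and one sulfur. Two bonds form in both reactions: C9-C6 and S4-C1. The triple bond C9-N3 is a double bond on the right-hand side, and C6-C1 drops to a single bond. The varied group sits directly on C1 on both sides: on the left on an alkene carbon, on the right on a ring carbon bonded to S4 and C6.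

Only the medium changes; the reaction energies stay electronic and at B3LYP-D3(BJ)/def2-SVP; either member's reaction energy is a difference between the separate, relaxed molecules of the two sides: right-hand side less left-hand side; a difference of 1.0 kcal/mol or less is too close to call; above that, the lower reaction energy is the more negative or less positive one; reactants and products keep their gas-phase structures, and the solvent model is applied to these in a single-point calculation.

In the gas phase the 4-pyridyl member shows a reaction energy of -42.9 kcal/mol, the cyanomethyl member one of -44.7 kcal/mol; the difference comes to 1.8 kcal/mol, and the lower value belongs to the cyanomethyl member.

In a conductor-like polarizable continuum model of toluene the reaction energy of the 4-pyridyl member is -41.7 kcal/mol and that of the cyanomethyl member -43.3 kcal/mol; the two differ by 1.6 kcal/mol, with the cyanomethyl member the lower.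

The difference, the cyanomethyl member's reaction energy less the 4-pyridyl member's, is itself a reaction energy: that of a formal exchange, the cyanomethyl member's reaction run forwards and the 4-pyridyl member's run backwards.

The 4-pyridyl member's reaction energy shifts by +1.2 kcal/mol between the gas phase and the conductor-like model of toluene; the cyanomethyl member's shifts by +1.4 kcal/mol; the difference reads -1.8 kcal/mol in the gas phase and -1.6 kcal/mol in the conductor-like model of toluene and so changes by 0.2 kcal/mol.

For this class the count runs over 1,131 pairs, which draw on 621 reactions: signs aside, the median is 1.4 kcal/mol for a reaction energy's shift and 0.4 kcal/mol for a difference's change, and 0.8 kcal/mol bounds the change in eight pairs out of ten; a lower member is named in the gas phase in 879 pairs; in the conductor-like model of toluene that member stays lower in 854, gives way in 1, and the call is too close in 24; this pair was itself counted.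

If a further pair from the class is to be judged, take the difference as it stands in the gas phase and use that value in the conductor-like model of toluene: eight pairs out of ten stay within 0.8 kcal/mol; the lower member stays the lower in 854 of 879 pairs that can be ranked; one reaction energy alone shifts by 1.4 kcal/mol in the median, at least double the 0.4 kcal/mol of a difference; the accuracy of the continuum model is not what these counts test.

For this pair the rule is off by 0.2 kcal/mol, a miss within the 0.8 kcal/mol that covers eight pairs in ten; the ranking is the same both times: the cyanomethyl member lies lower in the gas phase and in the conductor-like model of toluene.

How often such an estimate holds was counted on some computed cases of the class; for further cases it may hold less often.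

On the same geometries the more reliable ωB97M-V/def2-TZVP gives gas-phase reaction energies of -50.9 kcal/mol for the 4-pyridyl member and -52.1 kcal/mol for the cyanomethyl member.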